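Exam question: in the step `CC[C:8]#[N+:3][CH-:9]/[C:6](C)=[N:7]/c1ccc(C#N)cc1>>CC[c:8]1[n:3][cH:9][c:6](C)[n:7]1-c1ccc(C#N)cc1`, which bonds are made and broken, and what stands at the reacting atoms on each side?

As drawn, from left to right, this step is a ring closure of a C-imidoyl nitrile ylide to an imidazole.

C8-N7 has to be made, and the drawing has no bond that has to be broken outright. The other drawn changes are changes of multiplicity along the chain from C8 to N7. C8-N3 is a triple bond in the reactant and a double bond in the product, written with localised bonds. C9-C6 rises to a double bond. C6-N7 drops to a single bond.

The reactant is an open chain of five atoms, with C8 at one end and N7 at the other. C8 is the nitrile carbon of the ylide and carries an ethyl group. N3 bears the formal positive charge, and C9, which carries one hydrogen, bears the formal negative charge. C6 is the imine carbon and carries a methyl group. N7 is the imine nitrogen and carries a phenyl ring with a cyano group para to it.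

The product is an imidazole, a five-membered ring with two nitrogen atoms, and it carries no formal charge. In this ring N7 is the substituted nitrogen, joined to C8 through the new bond. C8 stands between N7 and N3. N3 is the second ring nitrogen, and C9 is the one ring carbon bearing a hydrogen.

Throughout this class one molecule becomes another; the level is B3LYP-D3(BJ)/def2-SVP in the gas phase, for geometries and harmonic frequencies too; both reaction energies are differences between the reactant and the product, each at its lowest located minimum, product side less reactant side; the free energies refer to 298.15 K and to ideal gases at 1 atm each; by the entropy term is meant minus the temperature times the step's change of entropy: plus where entropy falls, minus where it rises. This step's reaction energy: -52.8 kcal/mol in electronic energy, -48.2 kcal/mol in free energy; the correction is +4.6 kcal/mol. Zero-point energy and thermal enthalpy give +1.8 kcal/mol of the correction, the entropy term +2.8 kcal/mol. For the 17,607 computed steps of whatever class in which one molecule becomes another, the largest with 26 non-hydrogen atoms, the corrections have +0.1 kcal/mol as their median, and four in five of them lie from -1.6 kcal/mol to +3.1 kcal/mol; where no class is known, the rule by the count of molecules adds nothing to the electronic reaction energy; keep a margin of 3.0 kcal/mol. +4.9 kcal/mol is the median correction of 77 counted steps of this one class; four in five of them lie from +3.8 kcal/mol to +5.8 kcal/mol; this step's own correction lies inside that range. With the class known, add 4.9 kcal/mol to a further step's electronic reaction energy to get the one in free energy, with a margin of 1.1 kcal/mol (how far that range reaches from its median: at least four in five of the counted steps stay within that margin); the margins told here describe the correction's spread, not the reaction energy's accuracy. Worked on this step, the rule by the count of molecules keeps -52.8 kcal/mol; the calculation has -48.2 kcal/mol; the two lie 4.6 kcal/mol apart, outside the count's margin of 3.0 kcal/mol. By the class's median, -52.8 kcal/mol plus 4.9 kcal/mol, the estimate for this step is -47.9 kcal/mol: a gap of 0.3 kcal/mol to the computed -48.2 kcal/mol, inside the class's margin of 1.1 kcal/mol; the nearer estimate is the class's. For steps of this kind the more reliable ωB97M-V/def2-TZVP puts the electronic reaction energy about 7 kcal/mol lower than B3LYP-D3(BJ)/def2-SVP does, which would make it about -60 kcal/mol for this step.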